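In `C[SiH:8](C)[CH2:6]/[CH:4]=[CH:1]/OC(F)(F)F>>C[SiH:8](C)[C@H:1](OC(F)(F)F)[CH:4]=[CH2:6]`, one bond has to be made, Si8-C1, and one has to be broken, Si8-C6. As drawn, from left to right, this step is a 1,3-silyl shift of an allylsilane. The reactant is an open chain. Si8 carries two methyl groups and one hydrogen, and its fourth bond goes to the methylene carbon C6. C6 is joined to C4, and C4 is double-bonded to C1. C1 carries one hydrogen and an oxygen, and that oxygen bears a trifluoromethyl group. As drawn, C6 and the oxygen stand trans across the double bond, and the reactant has no stereocentre. The product is an isomer of the reactant. C4-C1 drops to a single bond, and C6-C4 rises to a double bond. C1 is a saturated carbon in the product, with four different partners: Si8, the oxygen, C4 and a hydrogen. It is a stereocentre, drawn in one configuration. C4 bears one hydrogen, and C6, with two hydrogens and C4 as its only neighbours, is the methylene end of a terminal alkene. By reaction energy is meant the difference between the reactant and the product, each at its lowest located minimum; all energies are electronic energies in the gas phase; both levels are run on one set of geometries, from B3LYP-D3(BJ)/def2-SVP. This step's reaction energy is 5.2 kcal/mol at B3LYP/def2-SVP and 3.7 kcal/mol at B3LYP-D3(BJ)/def2-SVP; that is a shift of -1.5 kcal/mol. Within the class, over 227 counted steps, the median shift is -2.0 kcal/mol, with eight of ten between -2.8 kcal/mol and -0.7 kcal/mol; this step is among those counted and lies inside that span. On a further step of the class, the class's rule gives its reaction energy at B3LYP-D3(BJ)/def2-SVP as the one at B3LYP/def2-SVP less 2.0 kcal/mol; the margin is 1.3 kcal/mol, as far as that span reaches from the median; what the margin covers is the shift's spread among the counted steps, not the error of either level. For this step the rule yields 5.2 kcal/mol less 2.0 kcal/mol, that is 3.2 kcal/mol; at B3LYP-D3(BJ)/def2-SVP the calculation gives 3.7 kcal/mol, 0.5 kcal/mol away, inside the margin.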